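`c1ccc([CH:7]=[N+:4]=[N-:8])cc1.c1cc([C:1]#[CH:5])ccn1`

I start with what is drawn. The diazo carbon C7 carries one hydrogen and a phenyl ring. Next to it stands N4, and N8 is the terminal nitrogen. The alkyne has a hydrogen on C5. Its other carbon, C1, carries a pyridine ring, joined at the position opposite the ring nitrogen. Here is the step: `c1ccc([CH:7]=[N+:4]=[N-:8])cc1.c1cc([C:1]#[CH:5])ccn1>>c1ccc([C@@H:7]2[N:4]=[N:8][C:1](c3ccncc3)=[CH:5]2)cc1`. The step drawn here, read from left to right, is a 1,3-dipolar cycloaddition of a diazo compound to an alkyne.

I read the changes off the drawing. Two bonds form: C7-C5 and N8-C1. C7-N4 drops to a single bond. C5-C1 drops to a double bond. The new ring has five atoms: C7, N4, N8, C1 and C5. The phenyl ring and the hydrogen stay on C7, and the pyridine ring stays on C1.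

What should such a step cost? The forecaster reasoned that the phenyl group would raise the filled orbital of the dipole. The pyridine ring should lower the empty orbital of the alkyne. The forecaster inferred that the gap between those orbitals would be modest. The forecaster also thought that bending the linear triple bond would cost energy.

What should the step release? The reaction should release energy because two pi bonds would be traded for two new single bonds. The charge separation of the diazo group should vanish as well. The forecaster argued that the new ring would be less stabilised than a true pyrazole, and that this would temper the release.

Now I need numbers. Unless something else is named, an energy here is an electronic energy at ωB97M-V/def2-TZVP on geometries from B3LYP-D3(BJ)/def2-SVP in the gas phase and a barrier is counted from the separated molecules. For the bare barrier, the calculation gives a barrier of 14.9 kcal/mol above the separated molecules, in electronic energy at ωB97M-V/def2-TZVP//B3LYP-D3(BJ)/def2-SVP in the gas phase. The blind forecast of 14.0 kcal/mol for the barrier in electronic energy above the separated molecules at ωB97M-V/def2-TZVP//B3LYP-D3(BJ)/def2-SVP in the gas phase was 0.9 kcal/mol too low, which counts as a hit.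

I go on one kind of energy at a time. First I write down a barrier of 15.6 kcal/mol above the separated molecules, in electronic energy with zero-point energy at ωB97M-V/def2-TZVP//B3LYP-D3(BJ)/def2-SVP in the gas phase. Next comes a barrier of 15.4 kcal/mol above the separated molecules, in enthalpy at ωB97M-V/def2-TZVP//B3LYP-D3(BJ)/def2-SVP in the gas phase. I then note a barrier of 26.8 kcal/mol above the separated molecules, in free energy (harmonic, 1 atm) at ωB97M-V/def2-TZVP//B3LYP-D3(BJ)/def2-SVP in the gas phase. Then I change the treatment of the low modes. That step brings a barrier of 28.6 kcal/mol above the separated molecules, in free energy (low modes after Grimme, 1 atm) at ωB97M-V/def2-TZVP//B3LYP-D3(BJ)/def2-SVP in the gas phase.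

One choice remains. For dissolved molecules the standard state is a reference concentration of a mole per litre of each species. The harmonic form then comes to a barrier of 24.9 kcal/mol above the separated molecules, in free energy (harmonic, 1 M) at ωB97M-V/def2-TZVP//B3LYP-D3(BJ)/def2-SVP in the gas phase. With the low modes treated as before, I arrive at a barrier of 26.7 kcal/mol above the separated molecules, in free energy (low modes after Grimme, 1 M) at ωB97M-V/def2-TZVP//B3LYP-D3(BJ)/def2-SVP in the gas phase.

Where does the count begin? A second starting point lies at the reactant end of the path. From there I read a barrier of 19.6 kcal/mol above the complex of the two partners, in electronic energy at ωB97M-V/def2-TZVP//B3LYP-D3(BJ)/def2-SVP in the gas phase. The same starting point also carries a barrier of 21.5 kcal/mol above the complex of the two partners, in free energy (low modes after Grimme, 1 M) at ωB97M-V/def2-TZVP//B3LYP-D3(BJ)/def2-SVP in the gas phase.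

Now I turn to where the step leads. I begin with a reaction energy of -44.1 kcal/mol between the minima at the two ends of the path, in electronic energy at B3LYP-D3(BJ)/def2-SVP in the gas phase. I then take a reaction energy of -49.3 kcal/mol between the minima at the two ends of the path, in electronic energy at ωB97M-V/def2-TZVP//B3LYP-D3(BJ)/def2-SVP in the gas phase. I finish with a reaction energy of -54.0 kcal/mol between the separate, relaxed molecules of the two sides, in electronic energy at ωB97M-V/def2-TZVP//B3LYP-D3(BJ)/def2-SVP in the gas phase. The blind forecast of -40.0 kcal/mol for the reaction energy in electronic energy between the separate, relaxed molecules of the two sides at ωB97M-V/def2-TZVP//B3LYP-D3(BJ)/def2-SVP in the gas phase was 14.0 kcal/mol too high.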